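In the reaction `CC(C)C[C@H:7]([O:1][CH:5]=[CH2:4])[CH:9]=[CH2:6]>>CC(C)C/[CH:7]=[CH:9]/[CH2:6][CH2:4][CH:5]=[O:1]`, the carbon C7 carries an isobutyl group, a hydrogen, the ether oxygen O1 and the alkene carbon C9, and it is the one stereocentre of the reactant. As drawn, from left to right, this step is a Claisen-type [3,3]-sigmatropic rearrangement of an allyl vinyl or allyl aryl ether, sulfide or amine. O1 links C7 to a second alkene carbon, C5, which bears one hydrogen and is double-bonded to the methylene end C4. C9 also bears one hydrogen and is double-bonded to a methylene end, C6. The reacting atoms run along one chain: C4, C5, O1, C7, C9, C6. The isobutyl group on C7 is the one substituent other than hydrogen on that chain. Its methylene carbon joins C7 to a branching carbon with two methyl groups, and none of these atoms takes part in the bonds that change. No ring is drawn on either side: reactant and product are open-chain isomers. Between the two methylene ends, C4-C6 forms, and in the same step O1-C7 breaks. C5-O1 rises to a double bond and C7-C9 rises to a double bond, while C4-C5 drops to a single bond and C9-C6 drops to a single bond. At the saddle point the reacting atoms form a ring of six atoms, and its shape is a chair. The product carries an aldehyde group at C5, with O1 as its oxygen, joined through C4 and C6 to a double bond C7-C9 drawn trans, and C7, a stereocentre in the reactant, is now an alkene carbon bearing the isobutyl group and one hydrogen. The geometries come from B3LYP-D3(BJ)/def2-SVP; the barriers, electronic energies in the gas phase, count from the reactant at its lowest located minimum. At B3LYP-D3(BJ)/def2-SVP this step's barrier is 26.1 kcal/mol, at B3LYP-D3(BJ)/def2-TZVP 24.5 kcal/mol: a move by -1.6 kcal/mol. The 2,091 steps of its class computed alike show -1.3 kcal/mol in the median for that change, eight of ten between -2.2 kcal/mol and -0.1 kcal/mol: this step lies inside that span. Add the class's median to a barrier at B3LYP-D3(BJ)/def2-SVP: in eight of ten or more of these steps the sum lay within 1.2 kcal/mol of the barrier at B3LYP-D3(BJ)/def2-TZVP; on a next step of the class allow for as much. For this step the sum is 24.8 kcal/mol and the barrier at B3LYP-D3(BJ)/def2-TZVP 24.5 kcal/mol: 0.3 kcal/mol apart, within the allowance.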